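A: Here is the step as drawn: `CO[C:7](=[O:1])[CH-:3][N+:9]#[C:2]c1ccc(C(C)=O)cc1>>CO[c:7]1[o:1][c:2](-c2ccc(C(C)=O)cc2)[n:9][cH:3]1`. C7 carries a methoxy group and the carbonyl oxygen O1, which makes it the carbon of an ester group. Next to it stands C3, with one hydrogen and a formal negative charge. C3 is bonded to N9, which has a formal positive charge and a triple bond to C2, and C2 bears a benzene ring with an acetyl group on it.

B: And on the right-hand side?

A: The product is drawn with a five-membered ring. Its ring atoms are O1, C2, N9, C3 and C7, with the methoxy group still on C7 and the benzene ring still on C2. C2-O1 forms, C7-O1 drops to a single bond, C2-N9 drops from a triple to a double bond, and C3-C7 gains double-bond character. As drawn, from left to right, this step is a ring closure of a C-acyl nitrile ylide to an oxazole.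

B: How high is the barrier to that closure? Does it stay one number when the kind of energy changes? And when the level or the surroundings change?

A: What follows is electronic energy at ωB97M-V/def2-TZVP on geometries from B3LYP-D3(BJ)/def2-SVP in the gas phase, with each barrier counted from the reactant at its lowest located minimum, wherever nothing else is named. On that footing the step has a barrier that comes to 5.1 kcal/mol above the reactant at its lowest located minimum, in electronic energy at ωB97M-V/def2-TZVP//B3LYP-D3(BJ)/def2-SVP in the gas phase.

B: And with zero-point energy included?

A: The calculation then has a barrier that comes to 5.0 kcal/mol above the reactant at its lowest located minimum, in electronic energy with zero-point energy at ωB97M-V/def2-TZVP//B3LYP-D3(BJ)/def2-SVP in the gas phase.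

B: What exactly is the next quantity?

A: The enthalpy of activation is the enthalpy of the saddle point minus the enthalpy of the reactant. For this ring closure it is a barrier that comes to 4.3 kcal/mol above the reactant at its lowest located minimum, in enthalpy at ωB97M-V/def2-TZVP//B3LYP-D3(BJ)/def2-SVP in the gas phase.

B: Free energy?

A: The harmonic treatment brings a barrier that comes to 6.6 kcal/mol above the reactant at its lowest located minimum, in free energy (harmonic, 1 atm) at ωB97M-V/def2-TZVP//B3LYP-D3(BJ)/def2-SVP in the gas phase.

B: What of the low modes?

A: Their treatment brings a barrier that comes to 6.0 kcal/mol above the reactant at its lowest located minimum, in free energy (low modes after Grimme, 1 atm) at ωB97M-V/def2-TZVP//B3LYP-D3(BJ)/def2-SVP in the gas phase.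

B: Does the standard state matter?

A: The harmonic treatment now brings a barrier that comes to 6.6 kcal/mol above the reactant at its lowest located minimum, in free energy (harmonic, 1 M) at ωB97M-V/def2-TZVP//B3LYP-D3(BJ)/def2-SVP in the gas phase. With the low modes treated, the step has a barrier that comes to 6.0 kcal/mol above the reactant at its lowest located minimum, in free energy (low modes after Grimme, 1 M) at ωB97M-V/def2-TZVP//B3LYP-D3(BJ)/def2-SVP in the gas phase.

B: Now keep the geometries and vary the level. What comes out?

A: One set of structures, the saddle point and the minima on both sides as optimised at B3LYP-D3(BJ)/def2-SVP, gives a barrier in electronic energy above the reactant at its lowest located minimum in the gas phase of 6.0 kcal/mol at B3LYP-D3(BJ)/def2-SVP, 6.7 kcal/mol at B3LYP-D3(BJ)/def2-TZVP, 6.3 kcal/mol at PBE0-D3(BJ)/def2-TZVP and 5.1 kcal/mol at ωB97M-V/def2-TZVP. Set against the geometries' own level, the first change is this: in electronic energy in the gas phase, the change from B3LYP-D3(BJ)/def2-SVP to B3LYP-D3(BJ)/def2-TZVP//B3LYP-D3(BJ)/def2-SVP moves the barrier, counted from the reactant at its lowest located minimum, by 0.7 kcal/mol: the two values count as about the same. For the other hybrid functional, in electronic energy in the gas phase, the change from B3LYP-D3(BJ)/def2-SVP to PBE0-D3(BJ)/def2-TZVP//B3LYP-D3(BJ)/def2-SVP moves the barrier, counted from the reactant at its lowest located minimum, by 0.3 kcal/mol: the two values count as about the same.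

B: And with a continuum around the molecule?

A: At B3LYP-D3(BJ)/def2-SVP, in electronic energy, a conductor-like polarizable continuum model of acetonitrile in place of the gas phase raises the barrier, counted from the reactant at its lowest located minimum, by 2.4 kcal/mol.

B: The second model of that medium?

A: At B3LYP-D3(BJ)/def2-SVP, in electronic energy, the SMD (solvation model based on density) continuum model of acetonitrile in place of the gas phase raises the barrier, counted from the reactant at its lowest located minimum, by 2.5 kcal/mol.

B: Then the other medium?

A: At B3LYP-D3(BJ)/def2-SVP, in electronic energy, a conductor-like polarizable continuum model of toluene in place of the gas phase raises the barrier, counted from the reactant at its lowest located minimum, by 1.3 kcal/mol.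

B: And its second model?

A: At B3LYP-D3(BJ)/def2-SVP, in electronic energy, the SMD (solvation model based on density) continuum model of toluene in place of the gas phase raises the barrier, counted from the reactant at its lowest located minimum, by 1.7 kcal/mol.

B: Where does the step lead?

A: The closure shows a reaction energy that comes to -23.0 kcal/mol between the minima at the two ends of the path, in electronic energy at B3LYP-D3(BJ)/def2-SVP in the gas phase. The step has a reaction energy that comes to -30.4 kcal/mol between the minima at the two ends of the path, in electronic energy at ωB97M-V/def2-TZVP//B3LYP-D3(BJ)/def2-SVP in the gas phase.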